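Look first at what hangs on the ring. The starting material, `CO[C:4]1=[CH:3][C:8](=O)[C@@H:7]1[Si](C)(C)C`, is a four-membered ring of C4, C3, C8 and C7. C4 carries a methoxy group, and C7 carries a trimethylsilyl group and a hydrogen. C8 is the carbonyl carbon. C3, with its one hydrogen, lies between C8 and C4 and is double-bonded to C4. C7 closes the ring, bonded to both C8 and C4. The step as drawn is `CO[C:4]1=[CH:3][C:8](=O)[C@@H:7]1[Si](C)(C)C>>CO/[C:4]([CH:3]=[C:8]=O)=[CH:7]/[Si](C)(C)C`. The step drawn here, read from left to right, is an electrocyclic ring opening of a cyclobutenone to a vinylketene. Reading the two sides atom by atom, C8-C7 breaks, C8-C3 rises to a double bond, C4-C7 rises to a double bond, and C3-C4 drops to a single bond. The methoxy and trimethylsilyl groups stay on the same carbons.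

The saddle point and the minima on both sides were optimised at B3LYP-D3(BJ)/def2-SVP in the gas phase, and every other level here is a single point on those structures. A chemist reading this wants two things answered. How high is the barrier to this ring opening? And how far does that number differ from one level to another?

Barriers are counted from the reactant at its lowest located minimum; unless something else is named they are given in electronic energy, in the gas phase, at B3LYP-D3(BJ)/def2-SVP. Start with the dispersion term, which belongs to the geometry's own level. At B3LYP-D3(BJ)/def2-SVP, in electronic energy, the D3(BJ) dispersion term lowers the barrier, counted from the reactant at its lowest located minimum, by 1.3 kcal/mol. Now comes a single point with another functional and another basis set. In electronic energy in the gas phase, the change from B3LYP-D3(BJ)/def2-SVP to M06-2X/6-311+G(d,p)//B3LYP-D3(BJ)/def2-SVP raises the barrier, counted from the reactant at its lowest located minimum, by 2.9 kcal/mol. The next single point keeps that functional and takes another basis set. In electronic energy in the gas phase, the change from B3LYP-D3(BJ)/def2-SVP to M06-2X/def2-TZVP//B3LYP-D3(BJ)/def2-SVP raises the barrier, counted from the reactant at its lowest located minimum, by 2.2 kcal/mol. The last single point brings in a third functional. In electronic energy in the gas phase, the change from B3LYP-D3(BJ)/def2-SVP to ωB97X-D/def2-SVP//B3LYP-D3(BJ)/def2-SVP raises the barrier, counted from the reactant at its lowest located minimum, by 6.1 kcal/mol.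

What do the barriers themselves come to? Keeping the structures of the saddle point and of the minima on both sides as B3LYP-D3(BJ)/def2-SVP gave them, the barrier in electronic energy above the reactant at its lowest located minimum in the gas phase is 21.1 kcal/mol at B3LYP-D3(BJ)/def2-SVP, 22.4 kcal/mol at B3LYP/def2-SVP, 24.0 kcal/mol at M06-2X/6-311+G(d,p), 23.3 kcal/mol at M06-2X/def2-TZVP and 27.2 kcal/mol at ωB97X-D/def2-SVP.

Now the two ends of the step. What separates the closed ring from the open chain? For `COC1=CC(=O)[C@@H]1[Si](C)(C)C` opening to `CO/C(C=C=O)=C/[Si](C)(C)C`, the calculation arrives at a reaction energy in electronic energy between the separate, relaxed molecules of the two sides at B3LYP-D3(BJ)/def2-SVP in the gas phase that comes to 1.2 kcal/mol. The next single point brings a reaction energy in electronic energy between the separate, relaxed molecules of the two sides at B3LYP/def2-SVP//B3LYP-D3(BJ)/def2-SVP in the gas phase that comes to 1.0 kcal/mol. The pair that shares a functional gives a reaction energy in electronic energy between the separate, relaxed molecules of the two sides at M06-2X/6-311+G(d,p)//B3LYP-D3(BJ)/def2-SVP in the gas phase that comes to 1.8 kcal/mol and a reaction energy in electronic energy between the separate, relaxed molecules of the two sides at M06-2X/def2-TZVP//B3LYP-D3(BJ)/def2-SVP in the gas phase that comes to 0.9 kcal/mol. The third functional gives a reaction energy in electronic energy between the separate, relaxed molecules of the two sides at ωB97X-D/def2-SVP//B3LYP-D3(BJ)/def2-SVP in the gas phase that comes to 6.1 kcal/mol.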